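`[CuH:1]<-1<-2(<-[P](C)(C)CC[P]2(C)C)<-[CH:3](=[CH2:2]1)COC(C1[C@@H](c2ccccc2)C=C(NC=1C)c1ccc(Cl)cc1)=O`

My organic partner is an allyl ester, and its end alkene, C2-C3, sits side-on on copper, Cu1. The acid half of that ester is a nitrogen ring carrying a methyl, a phenyl and a chlorophenyl group. I draw the step.

`[CuH:1]<-1<-2(<-[P](C)(C)CC[P]2(C)C)<-[CH:3](=[CH2:2]1)COC(C1[C@@H](c2ccccc2)C=C(NC=1C)c1ccc(Cl)cc1)=O>>[Cu:1]<-1([CH2:2][CH2:3]COC(=O)C2=C(C)NC(c3ccc(cc3)Cl)=C[C@@H]2c2ccccc2)<-[P](C)(C)CC[P]1(C)C`

An arrow shows a ligand atom that lends electrons to the metal, and arrows from neighbouring carbons stand together for one side-on hold. I read the metal first. In the starting complex Cu1 bears bis(dimethylphosphino)ethane. It also carries a hydrogen, H1, and the alkene. C2 is the end carbon. C3 is the inner carbon, and it carries the methylene that leads to the ester oxygen. As drawn, C3-H1 forms while Cu1-H1 and Cu1-C3 break. The ester and the nitrogen ring keep all their bonds throughout.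

What happens here is the shift of a hydride from copper to the inner carbon of a bound alkene.

I still have questions. Who decided which alkene carbon takes H1? The drawing fixed the direction of addition, the calculation did not choose it, and the direction with Cu1 on C3 is not part of this account. Could the hydride go for some other group first? Whether the hydride would take another group of the molecule first was not examined. Which spin state do I assign? The complex was computed as a singlet at all three points.

Now I turn to the shape.

The source of the coordinates and energies is OrbMol v2, which is a neural network potential; it was trained to reproduce ωB97M-V/def2-TZVPD, and a small network, taught at that level on copper hydride insertions that leave copper on the inner carbon and on like steps at other metals, but on none that leave copper on the end carbon, corrected both geometries and energies.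

I start with the copper-hydrogen bond. Before the step Cu1-H1 is 1.60 Å, at the saddle point 1.62 Å. Cu1-C3 is 2.13 Å before the step and 2.10 Å in the transition state. Before the step C3-C2 is 1.36 Å, at the transition state 1.43 Å. At the transition state C3-H1 measures 1.64 Å. After the step, Cu1 holds C2 as an alkyl carbon, C3 carries the former H1, and the diphosphine stays on the metal. Bond lengths at the end are not given, as too few were checked.

Where do the energies land?

Energies are gas-phase electronic energy, counted from the starting minimum.

The step has a barrier that comes to 11.1 kcal/mol.

One starting conformer underlies the barrier.

The step ends 13.1 kcal/mol below its start. Zero-point energy is left out of the electronic energies, while a hydrogen moves in this step.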